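`C[C:2](=O)[CH:5](N)[C:6](N)=[O:8]`

The bonds change in a ring of four atoms at the saddle point: C2, C5, C6 and O8. In the reactant `C[C:2](=O)[CH:5](N)[C:6](N)=[O:8]` the acetyl carbon C2 is bonded to C5, C5 is bonded to the amide carbon C6, and C6 carries O8 as its carbonyl oxygen. In the product `C[C:2](=O)[O:8]/[C:6](N)=[CH:5]\N` the acetyl group stands on O8.

What has to happen to each bond of that ring? C2-O8 forms and C2-C5 breaks. C6-C5 rises to a double bond, and C6-O8 drops to a single bond. The whole step is `C[C:2](=O)[CH:5](N)[C:6](N)=[O:8]>>C[C:2](=O)[O:8]/[C:6](N)=[CH:5]\N`: an acetyl group passes from carbon to oxygen, and an amide turns into an ester of an enol that carries two amino groups on its double bond.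

At which level were the structures found? The saddle point and the minima on both sides of it were optimised at B3LYP-D3(BJ)/def2-SVP in the gas phase. Every other level named below is a single point on those same structures. Before any height is given the convention must be set: energies are given in electronic energy at B3LYP-D3(BJ)/def2-SVP in the gas phase, unless something else is named, and a barrier is counted from the minimum at the reactant end of the path.

How does the barrier of this one saddle point depend on the level that evaluates it? What does the dispersion term contribute, and what does each change of level do?

The dispersion term comes up at once, since it is what separates the two levels that share a basis set. The answer from the computation is that at B3LYP-D3(BJ)/def2-SVP, in electronic energy, the D3(BJ) dispersion term moves the barrier, counted from the minimum at the reactant end of the path, by 0.6 kcal/mol, which counts as about the same.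

Next stands a level with another name and another basis set. Here going from B3LYP-D3(BJ)/def2-SVP to M06-2X/def2-TZVP//B3LYP-D3(BJ)/def2-SVP, in electronic energy in the gas phase, raises the barrier, counted from the minimum at the reactant end of the path, by 2.1 kcal/mol.

One level remains. For it, going from B3LYP-D3(BJ)/def2-SVP to ωB97M-V/def2-TZVP//B3LYP-D3(BJ)/def2-SVP, in electronic energy in the gas phase, raises the barrier, counted from the minimum at the reactant end of the path, by 3.5 kcal/mol.

With the shifts told, how high is the barrier itself at each of the four levels? In that order of levels, on the geometries optimised at B3LYP-D3(BJ)/def2-SVP, the saddle point's and those of the minima on both sides, the barrier in electronic energy above the minimum at the reactant end of the path in the gas phase comes to 61.6 kcal/mol at B3LYP-D3(BJ)/def2-SVP, 62.2 kcal/mol at B3LYP/def2-SVP, 63.7 kcal/mol at M06-2X/def2-TZVP and 65.0 kcal/mol at ωB97M-V/def2-TZVP.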